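`C[SiH2:8][CH2:4]/[CH:7]=[CH:2]/[N+](=O)[O-]>>C[SiH2:8][C@@H:2]([N+](=O)[O-])[CH:7]=[CH2:4]`

`C[SiH2:8][CH2:4]/[CH:7]=[CH:2]/c1ccc(F)cc1>>C[SiH2:8][C@H:2](c1ccc(F)cc1)[CH:7]=[CH2:4]`

The two reactions drawn here belong to one class: read from left to right, each is a 1,3-silyl shift of an allylsilane.

What stays the same in the nitro member and the 4-fluorophenyl member is the working part of the molecule. Silicon, Si8, carries one methyl group and two hydrogens and is bonded to the methylene carbon C4. C4 is bonded to C7, and C7 is double-bonded to C2. In both reactions the bond Si8-C2 forms and the bond Si8-C4 breaks. C4-C7 rises to a double bond and C7-C2 drops to a single bond. The methyl group and the two hydrogens stay on silicon throughout the drawing. The one group that is changed sits on C2, an atom that gains a bond: the nitro member has a nitro group there, attached through its nitrogen, and the 4-fluorophenyl member has a benzene ring attached through one ring carbon, with fluorine on the ring carbon opposite. The products are allylsilanes again, each with a terminal alkene. Silicon is now bonded to C2, which holds the changed group and one hydrogen and is bonded to C7, and C7 is double-bonded to the methylene end C4. C2 is a stereocentre in both products, drawn with one configuration.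

Each structure is the one optimised at B3LYP-D3(BJ)/def2-SVP, whatever the level of its energy; gaps of 1.0 kcal/mol or less are left uncalled; for either member a barrier is the height above the reactant at its lowest located minimum; the barriers are given in electronic energy, in the gas phase.

At M06-2X/def2-TZVP, the nitro member has a barrier of 40.1 kcal/mol and the 4-fluorophenyl member one of 45.3 kcal/mol: the nitro member has the lower barrier, by 5.2 kcal/mol.

The barriers at ωB97M-V/def2-TZVP are 42.2 kcal/mol for the nitro member and 47.1 kcal/mol for the 4-fluorophenyl member: the nitro member has the lower barrier, by 4.9 kcal/mol.

The change from M06-2X/def2-TZVP to ωB97M-V/def2-TZVP moves the nitro member's barrier by +2.1 kcal/mol and the 4-fluorophenyl member's by +1.8 kcal/mol; the gap, the 4-fluorophenyl member's barrier less the nitro member's, goes from +5.2 kcal/mol to +4.9 kcal/mol: a move of 0.3 kcal/mol.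

Among 245 counted pairs that 186 reactions of the class form, barriers move by 1.4 kcal/mol in the median, gaps by 0.2 kcal/mol, each taken without its sign; in eight of ten pairs the gap moves by 0.6 kcal/mol at most; where the gap is called at M06-2X/def2-TZVP, in 153 pairs, the order holds at ωB97M-V/def2-TZVP in 140, turns in none and is too close to call in 13; the count takes in this pair too.

Should a further pair of this class come up, the gap at M06-2X/def2-TZVP stands for the gap at ωB97M-V/def2-TZVP, give or take 0.6 kcal/mol in eight cases of ten; a single barrier is another matter: its median move, 1.4 kcal/mol, is at least twice the gap's, 0.2 kcal/mol; the 0.6 kcal/mol comes from the spread of the gaps' moves and says nothing of the error of either level.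

For this pair the gap's move is 0.3 kcal/mol: within the 0.6 kcal/mol that covers eight cases of ten; the nitro member has the lower barrier at M06-2X/def2-TZVP and at ωB97M-V/def2-TZVP alike: the order holds.

How often such an estimate holds was counted on some computed cases of the class; for further cases it may hold less often.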